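`CO[B:1](OC)[CH2:5]/[CH:3]=[CH:8]/C.[CH2:4]=[O:9]`

Notes to self on the crotylboronate plus formaldehyde step. The ring in which the bonds change has six atoms: B1, C5, C3, C8, C4, O9. The calculation finds this ring in a boat shape at the transition state. The reactants are `CO[B:1](OC)[CH2:5]/[CH:3]=[CH:8]/C` and `[CH2:4]=[O:9]`, and the product is `CO[B:1](OC)[O:9][CH2:4][C@@H:8](C)[CH:3]=[CH2:5]`.

Reading the drawings round the ring: C8-C4 forms and B1-O9 forms, while C5-B1 breaks. C3-C5 rises to a double bond, C8-C3 drops to a single bond, and O9-C4 drops to a single bond. Boron ends up on oxygen, and C8, which bears the methyl group, becomes a stereocentre.

Questions to keep apart. How high is the barrier? Counted from where? How does the number depend on the level, with the geometries kept as they are? Does a continuum solvent move it?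

Convention before any number: what follows is electronic energy at ωB97M-V/def2-TZVP on geometries from B3LYP-D3(BJ)/def2-SVP in the gas phase wherever nothing else is named, with each barrier counted from the separated molecules.

Under that convention the saddle point stands at a 9.1 kcal/mol barrier in electronic energy above the separated molecules at ωB97M-V/def2-TZVP//B3LYP-D3(BJ)/def2-SVP in the gas phase.

Starting point of the count. What does the same saddle point come to from a second starting point? It then means a 13.6 kcal/mol barrier in electronic energy above the complex of the two partners at ωB97M-V/def2-TZVP//B3LYP-D3(BJ)/def2-SVP in the gas phase. At the level of the geometry itself, counted from the complex of the two partners the barrier in electronic energy at B3LYP-D3(BJ)/def2-SVP in the gas phase is 6.9 kcal/mol higher than counted from the separated molecules. One caution: in a basis of this size each partner borrows the other's basis functions once the two are close, which lowers the complex and the transition state by a few kcal/mol against the separated molecules (basis-set superposition).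

Level of theory. Side by side, on the geometries optimised at B3LYP-D3(BJ)/def2-SVP, the saddle point's and those of the minima on both sides, the barrier in electronic energy above the separated molecules in the gas phase comes to 3.6 kcal/mol at B3LYP-D3(BJ)/def2-SVP, 9.2 kcal/mol at B3LYP-D3(BJ)/def2-TZVP, 12.1 kcal/mol at ωB97X-D/def2-TZVP and 9.1 kcal/mol at ωB97M-V/def2-TZVP. Against the geometry's own level, going from B3LYP-D3(BJ)/def2-SVP to B3LYP-D3(BJ)/def2-TZVP//B3LYP-D3(BJ)/def2-SVP, in electronic energy in the gas phase, raises the barrier, counted from the separated molecules, by 5.6 kcal/mol. With the other functional, going from B3LYP-D3(BJ)/def2-SVP to ωB97X-D/def2-TZVP//B3LYP-D3(BJ)/def2-SVP, in electronic energy in the gas phase, raises the barrier, counted from the separated molecules, by 8.5 kcal/mol.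

Medium, taken as the closing item. For the polar continuum, going from the gas phase to a conductor-like polarizable continuum model of acetonitrile at B3LYP-D3(BJ)/def2-SVP, in electronic energy, moves the barrier, counted from the separated molecules, by 0.0 kcal/mol, which counts as about the same. For the other continuum, going from the gas phase to a conductor-like polarizable continuum model of toluene at B3LYP-D3(BJ)/def2-SVP, in electronic energy, moves the barrier, counted from the separated molecules, by 0.1 kcal/mol, which counts as about the same.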